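How high is the barrier in this molecule? Turn to the drawing: `c1c([C:7](=O)[C@@:5]2([CH2:6][CH2:8][CH2:9][NH:1][CH2:3]2)[CH2:4]c2ccccc2)cc2cc[nH]c2c1`. No bond forms or breaks: this is a piperidine ring moving out of its chair. Walk the ring along C5-C3-N1-C9-C8-C6 and back to C5, and you pass a single nitrogen, N1, which carries H1. C5 carries a benzyl group through C4 and, through C7, a ketone joined to an indole. OrbMol v2 (a neural network potential) gave the energies and coordinates. Which chair do you begin in? The chair is the one in which C7 on C5 is axial, C4 on C5 is equatorial and H1 on N1 is axial. The path starts from this chair, which need not be the lower one. And where does the ring go? The two minima are a chair and a twist-boat.

The forecaster began from the parent ring, reasoning that it ought to behave much like cyclohexane, with the barrier coming mainly from forcing torsions toward eclipsing at a half-chair-like geometry. The nitrogen seemed to ease this a little, though its shorter bonds also tightened the ring. The forecaster judged quaternary C5 the main matter, its two bulky groups resisting flattened torsions, and supposed the path could place its flattest region around C8 and C9 instead. In the starting chair, the forecaster pictured the carbonyl oxygen turning toward axial H1 for a weak attractive contact. Losing that contact counted against the twist-boat, while relief of axial crowding and of the strain at C5 counted for it, and the forecaster took these to nearly cancel. The forecaster therefore settled on values close to the parent ring.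

What did the calculation find? The scale is gas-phase electronic energy, from the starting minimum. The path crosses a barrier of 9.8 kcal/mol. The path was followed from one initial conformer. On the barrier the forecaster said 10.5 kcal/mol, which is 0.7 kcal/mol too high. And the end of the path? The second minimum sits 6.3 kcal/mol above the first, and from there you face a return barrier of 3.5 kcal/mol. The guess of 5.0 kcal/mol for end minus start proved 1.3 kcal/mol too low. What does the ring do along the way? The total pucker of the ring moves from 0.54 Å through 0.59 Å at the top of the barrier to 0.77 Å. What of N1? The total of the bond angles around N1 reads 336° at the top of the barrier, against about 335° in the chair and about 335° in the twist-boat. The potential was fitted to ωB97M-V in def2-TZVPD. What lies outside this path? Other ways out of this chair, and the other chair, were not computed.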